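`C[N+:9](C)([C@@H:1](c1ccc(Br)cc1)[CH:8]=[CH2:3])[O-:4]>>C[N:9](C)[O:4][CH2:3]/[CH:8]=[CH:1]/c1ccc(Br)cc1`

`COC(OC)[C@H:1]([CH:8]=[CH2:3])[N+:9](C)(C)[O-:4]>>COC(OC)/[CH:1]=[CH:8]/[CH2:3][O:4][N:9](C)C`

As drawn, from left to right, either reaction is a [2,3]-Meisenheimer rearrangement of an allylic amine oxide.

One group is swapped between these two structures: the 4-bromophenyl member carries a 4-bromophenyl ring on C1, and the dimethoxymethyl member has on that atom a carbon bearing two methoxy groups and one hydrogen. The rest of the two starting molecules is identical. Each is a tertiary amine oxide: N9 carries the positive charge and is bonded to two methyl groups, to the negatively charged O4 and to C1. C1 also bears a vinyl group, in which C8 is double-bonded to the terminal C3. In both reactions, C3-O4 forms and C1-N9 breaks. Along the chain, C3-C8 drops to a single bond and C8-C1 rises to a double bond. The nitrogen and the oxygen stay bonded to each other. The changed group sits directly on C1, an atom whose bond to nitrogen breaks, and it stays there. Each product is an uncharged open-chain hydroxylamine: N9 still bears its two methyl groups and is bonded to O4, and O4 is bonded to the methylene carbon C3. C1, a stereocentre in each reactant, is an alkene carbon in each product, and the new double bond is drawn trans.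

The energies at both levels rest on the geometries optimised at B3LYP-D3(BJ)/def2-SVP; a gap is called only where it is larger than 1.0 kcal/mol; every barrier below is an electronic energy in the gas phase; a barrier means, for both members, the height above the reactant at its lowest located minimum. For the 4-bromophenyl member the barrier at B3LYP-D3(BJ)/def2-SVP is 6.2 kcal/mol, for the dimethoxymethyl member it is 8.9 kcal/mol, a gap of 2.7 kcal/mol with the 4-bromophenyl member as the lower. At ωB97M-V/def2-TZVP the barrier is 15.3 kcal/mol for the 4-bromophenyl member and 19.9 kcal/mol for the dimethoxymethyl member; between the two lies a gap of 4.6 kcal/mol, the 4-bromophenyl member being the lower. Set against B3LYP-D3(BJ)/def2-SVP, ωB97M-V/def2-TZVP moves the 4-bromophenyl member's barrier by +9.1 kcal/mol and the dimethoxymethyl member's by +11.0 kcal/mol; taken as the dimethoxymethyl member's barrier less the 4-bromophenyl member's, the gap is +2.7 kcal/mol at B3LYP-D3(BJ)/def2-SVP and +4.6 kcal/mol at ωB97M-V/def2-TZVP, a move of 1.9 kcal/mol. Taking the counted pairs of the class together, 68 pairs of 48 reactions, a gap moves by 1.0 kcal/mol in the median where a barrier moves by 11.1 kcal/mol (sizes alone), and by 1.9 kcal/mol or less in eight pairs of ten; of the 37 pairs whose gap is called at B3LYP-D3(BJ)/def2-SVP, the order at ωB97M-V/def2-TZVP is the same in 34, the reverse in none and too close to call in 3; this pair is one of those counted. When a further pair of the class is taken up, what the gap is at B3LYP-D3(BJ)/def2-SVP serves as the estimate at ωB97M-V/def2-TZVP, and eight of ten stay within 1.9 kcal/mol of that; the barriers themselves move at least twice as far: 11.1 kcal/mol in the median against 1.0 kcal/mol; these numbers are on the change of level alone, not on how true either level is. The gap of this pair moves by 1.9 kcal/mol, which lies within the 1.9 kcal/mol that covers eight cases of ten; and the order stands: the lower barrier is the 4-bromophenyl member's at B3LYP-D3(BJ)/def2-SVP and at ωB97M-V/def2-TZVP.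

How often such an estimate holds was counted on some computed cases of the class; for further cases it may hold less often.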